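`CC(C)(C)[C:5]1=[CH:7][CH2:6]C[CH2:4]1`

We begin with what the drawing hands us. One tert-butyl group sits on the ring. It stands on C5, and C5 is doubly bonded to C7. C6 is the next ring atom beyond C7 and carries H6. C4 is the other neighbour of C5 and carries H4. A ring methylene links C6 and C4. Here is the step on our board: `CC(C)(C)[C:5]1=[CH:7][CH2:6]C[CH2:4]1>>CC(C)(C)[C:5]1=[CH:4]C[CH:6]=[CH:7]1.[H][H]`. The step drawn here, read from left to right, is a loss of dihydrogen from a five-membered ring (a 1,4-elimination across the ring).

Let us follow the labels through it. H6-C6 breaks, C4-H4 breaks, and H6-H4 forms. C6-C7 rises to a double bond and C5-C4 rises to a double bond, while C7-C5 drops to a single bond.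

What should all this cost us? The forecaster pictured a saddle point with two strong carbon-hydrogen bonds partly broken. It thought the compensating bonds would be only weakly developed there, and it expected a costly climb. The far end of the step comes next. The forecaster reasoned that conjugation in the diene and the strong bond in dihydrogen would pay back part of the cost. It argued that the two carbon-hydrogen bonds would outweigh them, and it expected the products to lie uphill of the reactant. The forecaster judged that pure electronic energy would show a larger endothermicity than a thermal value.

As our convention for the board, energies are given in electronic energy at ωB97M-V/def2-TZVP//B3LYP-D3(BJ)/def2-SVP in the gas phase, unless something else is named, and a barrier is counted from the reactant at its lowest located minimum. For the climb to the saddle point, the calculation gives a barrier of 64.7 kcal/mol in electronic energy above the reactant at its lowest located minimum at ωB97M-V/def2-TZVP//B3LYP-D3(BJ)/def2-SVP in the gas phase. The blind forecast of 68.0 kcal/mol for the barrier in electronic energy above the reactant at its lowest located minimum at ωB97M-V/def2-TZVP//B3LYP-D3(BJ)/def2-SVP in the gas phase lies 3.3 kcal/mol over the calculated value. Now we look across to the separated products, which come in with a 32.2 kcal/mol reaction energy in electronic energy between the separate, relaxed molecules of the two sides at ωB97M-V/def2-TZVP//B3LYP-D3(BJ)/def2-SVP in the gas phase. The blind forecast of 30.0 kcal/mol for the reaction energy in electronic energy between the separate, relaxed molecules of the two sides at ωB97M-V/def2-TZVP//B3LYP-D3(BJ)/def2-SVP in the gas phase lies 2.2 kcal/mol under the calculated value.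

Where exactly do we start counting? Our reactant is a single molecule, and the path itself begins in a minimum of its own. Here we have a barrier of 64.8 kcal/mol in electronic energy above the minimum at the reactant end of the path at ωB97M-V/def2-TZVP//B3LYP-D3(BJ)/def2-SVP in the gas phase.

Now we keep the same geometries and change only the method applied to them. With the saddle point and the minima on both sides kept as optimised at B3LYP-D3(BJ)/def2-SVP, the barrier in electronic energy above the reactant at its lowest located minimum in the gas phase comes to 61.0 kcal/mol at B3LYP-D3(BJ)/def2-SVP, 67.7 kcal/mol at M06-2X/6-31G(d), 65.8 kcal/mol at M06-2X/def2-TZVP, 66.5 kcal/mol at ωB97X-D/def2-TZVP and 64.7 kcal/mol at ωB97M-V/def2-TZVP. Set against the geometry's own level, in electronic energy in the gas phase, the change from B3LYP-D3(BJ)/def2-SVP to M06-2X/6-31G(d)//B3LYP-D3(BJ)/def2-SVP raises the barrier, counted from the reactant at its lowest located minimum, by 6.7 kcal/mol. Next on the board, in electronic energy in the gas phase, the change from B3LYP-D3(BJ)/def2-SVP to M06-2X/def2-TZVP//B3LYP-D3(BJ)/def2-SVP raises the barrier, counted from the reactant at its lowest located minimum, by 4.9 kcal/mol. And for the third comparison, in electronic energy in the gas phase, the change from B3LYP-D3(BJ)/def2-SVP to ωB97X-D/def2-TZVP//B3LYP-D3(BJ)/def2-SVP raises the barrier, counted from the reactant at its lowest located minimum, by 5.6 kcal/mol.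

Last, we surround the molecule with a continuum. Going from the gas phase to a conductor-like polarizable continuum model of acetonitrile at B3LYP-D3(BJ)/def2-SVP, in electronic energy, moves the barrier, counted from the reactant at its lowest located minimum, by 0.8 kcal/mol, which counts as about the same, and going from the gas phase to the SMD (solvation model based on density) continuum model of acetonitrile at B3LYP-D3(BJ)/def2-SVP, in electronic energy, moves the barrier, counted from the reactant at its lowest located minimum, by 0.5 kcal/mol, which counts as about the same. Then, going from the gas phase to a conductor-like polarizable continuum model of toluene at B3LYP-D3(BJ)/def2-SVP, in electronic energy, moves the barrier, counted from the reactant at its lowest located minimum, by 0.4 kcal/mol, which counts as about the same, and going from the gas phase to the SMD (solvation model based on density) continuum model of toluene at B3LYP-D3(BJ)/def2-SVP, in electronic energy, moves the barrier, counted from the reactant at its lowest located minimum, by 0.0 kcal/mol, which counts as about the same.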